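Take this reaction, `COC(OC)[C@@H:9]([C:4](C)=[O:5])[SiH:3](C)C>>COC(OC)/[CH:9]=[C:4](/C)[O:5][SiH:3](C)C`, and tell me which bonds have to be made and which broken. Si3-O5 forms and Si3-C9 breaks. That is the whole list of bonds made and lost: one of each. Two other bonds change their order as drawn: C9-C4 rises to a double bond and C4-O5 drops to a single bond. So what you have in front of you is a silicon atom that leaves a carbon and ends up on an oxygen of the same molecule, all in one step.

Now read the reactant with me. C9 carries four different things: a hydrogen, the dimethoxymethyl group, the dimethylsilyl group through Si3, and the acetyl group through C4. C4 is a ketone carbon, with a methyl group on it and O5 double-bonded to it. Si3 keeps its hydrogen and its two methyl groups from start to finish. Where is the stereocentre? It is C9, as drawn in the reactant, and it is gone in the product, where C9 is a doubly bonded carbon with its hydrogen and the dimethoxymethyl group. What about the two methoxy groups? They stand unchanged on both sides, on the carbon next to C9.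

What do you get at the end? The product, `COC(/[CH:9]=[C:4](/C)[O:5][SiH:3](C)C)OC`, is a silyl enol ether, with O5 joined to C4 by a single bond and to Si3 on its other side. The carbon chain through C9 and C4 stays unbroken. How high is the pass that carries Si3 from C9 to O5?

Each number in a solvent rests on single points at the gas-phase geometries, in electronic energy at B3LYP-D3(BJ)/def2-SVP, and is set against the gas phase; the barrier is counted from the minimum at the reactant end of the path; up to 0.5 kcal/mol counts as about the same. For the passage of Si3 from C9 to O5, the calculation gives a barrier of 29.1 kcal/mol in the gas phase. In acetonitrile the conductor-like model raises the barrier by 2.0 kcal/mol and SMD raises it by 1.1 kcal/mol. In toluene the conductor-like model raises the barrier by 1.0 kcal/mol and SMD raises it by 0.4 kcal/mol: the second counts as about the same as in the gas phase. In the conductor-like model the barrier comes out 1.0 kcal/mol higher in acetonitrile than in toluene. By charge is meant the IAO charge. The labelled atoms are Si3, O5, C9 and C4 as drawn, that is the silicon, the ketone oxygen, the carbon bearing silicon in the reactant and the ketone carbon, and at them Si3-O5 forms, Si3-C9 breaks, C9-C4 rises to a double bond and C4-O5 drops to a single bond. At the transition state the labelled atoms bear 0.12 e more charge, signs aside, than at the reactant end of the path. Of every 100 steps computed alike whose labelled atoms bear over 0.10 e more charge, signs aside, at the transition state, acetonitrile in the conductor-like model lowers the barrier in 62, leaves it about the same in 21 and raises it in 17: this step is one of the 17 with the higher barrier; in SMD acetonitrile raises this step's barrier.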